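On seeing `CC[C:5](/[CH:2]=[N:3]/C(F)(F)F)=[N+:7]=[N-:9]>>CC[c:5]1[cH:2][n:3](C(F)(F)F)[n:9][n:7]1`, the forecaster reasoned that N3 would have to use its lone pair as the nucleophilic partner toward N9, the terminal nitrogen of the diazo group. As drawn, from left to right, this step is a ring closure of an alpha-diazoimine to a 1,2,3-triazole. Read off the drawing, the chain runs N9, N7, C5, C2, N3, with the ethyl group on C5 and the trifluoromethyl group on N3. The closing bond is N3-N9, and it is the one bond drawn as new. The product is drawn with a five-membered ring.

What could a reader of these structures say about the height of the step? The forecaster reasoned that the trifluoromethyl group would pull electron density from N3 and reduce its nucleophilicity. It concluded that the closure should be noticeably harder than for an alkyl or aryl imine of this type. And what about the place of the transition state on the path? The forecaster expected the new ring to bring a large stabilization, which would make the step strongly downhill. It reasoned that such a step should have a transition state with the new bond still long, roughly midway between the contact in the reactant and the final ring bond. The forecaster concluded with one figure for the barrier and one for the forming N3-N9 distance, and it expected a central transition state.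

Three things now have to be known: how high the step is, how long the new bond is at the saddle point, and how far the bonds have come there. An energy means little until its terms are stated. Those terms come first: unless the sentence names something else, read every energy as free energy (low modes after Grimme, 1 M) at M06-2X/def2-TZVP on geometries from B3LYP-D3(BJ)/def2-SVP in the gas phase and every barrier as measured from the minimum at the reactant end of the path. Does the path have to be split into parts before anything is counted? In the calculation, the path has a single stage. How high, then, is the climb? The calculation gives a barrier of 14.9 kcal/mol in free energy (low modes after Grimme, 1 M) above the minimum at the reactant end of the path at M06-2X/def2-TZVP//B3LYP-D3(BJ)/def2-SVP in the gas phase. The blind forecast of 20.0 kcal/mol for the barrier in free energy (low modes after Grimme, 1 M) above the minimum at the reactant end of the path at M06-2X/def2-TZVP//B3LYP-D3(BJ)/def2-SVP in the gas phase turned out 5.1 kcal/mol too high. The next thing to ask is where the path ends relative to its start. The computed profile closes with a reaction energy of -9.9 kcal/mol in free energy (low modes after Grimme, 1 M) between the minima at the two ends of the path at M06-2X/def2-TZVP//B3LYP-D3(BJ)/def2-SVP in the gas phase.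

Now the geometry of the saddle point, where the new bond has to be caught in the act of forming. The optimised structure has an N3-N9 distance of 2.10 Å at the transition state. The forecast of 2.05 Å for N3-N9 turned out 0.05 Å too short, which counts as a hit. The closed ring has an N3-N9 distance of 1.35 Å at the product end of the path. A distance alone leaves open how much bonding is there, and a second measure has to be defined. Bond orders are Wiberg bond orders in the IAO basis and charges are IAO charges, at B3LYP-D3(BJ)/def2-SVP. The new bond shows a bond order of 0.40 for N3-N9 at the transition state, and N3-N9 has made 29% of its change in bond order. What does the rest of the chain show? Along it the calculation has a bond order of 1.32 for C2-C5, a bond order of 1.54 for N3-C2 and a bond order of 2.19 for N7-N9. The blind forecast that the transition state would be central does not hold: this is an early transition state.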